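Reading the drawing of `C/C=[C:4](N)\[C:7]([OH:6])=[CH:2]\N>>[H]/[O+:6]=[C-:7]\[CH:2](N)/[C:4](N)=C\C`: C4 carries an amino group and a double bond to a carbon with a methyl group, C7 next to it carries the hydroxyl oxygen O6, and C2, double-bonded to C7, carries a second amino group and one hydrogen. Sorted by what happens to the bonds, this step stands with steps that start from one molecule, from a public data set, recomputed alike, in which likewise a carbon-carbon bond forms, a carbon-carbon bond breaks, a carbon-oxygen single bond becomes a double bond and a carbon-carbon double bond becomes a single bond. For the class it counts which bonds change and which of them share an atom, nothing else in the molecule; no member has more than 10 non-hydrogen atoms. The reactant is a neutral open-chain diene: the C7-C2 double bond and the double bond from C4 to the methyl-bearing carbon are joined through the single bond C7-C4. In the step C7-C4 breaks and C4-C2 forms, and the alkenyl unit around C4 ends up on C2 in place of C7. C7-C2 drops to a single bond, and C7-O6 rises to a double bond. New in the product are the C4-C2 bond and the C7-O6 double bond: C2 now bears its amino group, a hydrogen, C4 and C7, while C7 bears only O6 and C2 and is drawn with a formal negative charge, against a formal positive charge on O6. At the saddle point three of the four labelled atoms form a ring, and the other one lies outside it. Geometries from B3LYP-D3(BJ)/def2-SVP; on them electronic energies in the gas phase, barriers from the minimum at the reactant end of the path. This step's barrier reads 72.0 kcal/mol at M06-2X/def2-TZVP and 71.6 kcal/mol at ωB97M-V/def2-TZVP, a move by -0.4 kcal/mol. That move has a median of -1.0 kcal/mol in its class (73 steps computed alike) and runs from -1.7 kcal/mol to 0.0 kcal/mol in eight of ten: this step lies inside that span. With the median of the class added, the barrier at M06-2X/def2-TZVP met the one at ωB97M-V/def2-TZVP within 1.0 kcal/mol in eight of ten or more of the counted steps; the same sum and allowance serve for a next step computed alike. If nothing is added, this step's barrier at M06-2X/def2-TZVP is 0.4 kcal/mol off the one at ωB97M-V/def2-TZVP; once the median is added the distance is 0.6 kcal/mol (the sum: 71.0 kcal/mol): within the allowance; here the barrier at M06-2X/def2-TZVP taken as it is lies nearer than the sum. This step belongs to the 73 steps counted.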